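`c1cncc([N+:7](=[CH2:10])[CH-:4]/[CH:8]=[CH:3]\[CH3:1])c1>>c1cncc([N:7]([CH3:10])/[CH:4]=[CH:8]\[CH:3]=[CH2:1])c1`

`FC(F)(F)c1ccc([N+:7](=[CH2:10])[CH-:4]/[CH:8]=[CH:3]\[CH3:1])cc1>>FC(F)(F)c1ccc([N:7]([CH3:10])/[CH:4]=[CH:8]\[CH:3]=[CH2:1])cc1`

Read from left to right, both reactions drawn here are of one class: each is a [1,6] shift of hydrogen from a methyl group, cis to the dipole on the far carbon of the vinyl group, to the methylene end of a vinyl azomethine ylide, giving an N-methyl-1-aminodiene.

The 3-pyridyl member and the 4-(trifluoromethyl)phenyl member differ in one place: the group on N7. Everything else in the two drawings is identical, labels included. In the 3-pyridyl member, that group is a pyridine ring, joined to N7 through the ring carbon meta to the ring nitrogen. In the 4-(trifluoromethyl)phenyl member, it is a benzene ring with the trifluoromethyl group para to N7.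

Now the reactants. N7 carries a formal plus charge, is double-bonded to the methylene carbon C10, and is single-bonded to C4, which carries a formal minus charge. From C4 the chain runs to C8 and on to C3, with a double bond drawn between C8 and C3. C3 bears the methyl carbon C1, and C1 holds H1.

The bond changes are the same for both members. H1-C10 forms and H1-C1 breaks. C1-C3 rises to a double bond, C3-C8 drops to a single bond, C8-C4 rises to a double bond, and N7-C10 drops to a single bond.

Note for later: the varied group sits directly on N7, next to C10, the carbon that takes up H1. N7 is itself one end of N7-C10.

Each product is a neutral amine. N7 bears the varied group, C10 as a methyl group, and C4, which begins the diene C4, C8, C3, C1, with C1 as its methylene end.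

Either member's barrier starts from the reactant at its lowest located minimum; at 1.0 kcal/mol or less a gap counts as too close to call; the numbers compared are barriers at B3LYP-D3(BJ)/def2-SVP in the gas phase; the geometries come from B3LYP-D3(BJ)/def2-SVP for both kinds of energy, the harmonic frequencies from the same level; 298.15 K and 1 atm, ideal gas, are the conditions of the free energies.

The barriers in electronic energy are 5.2 kcal/mol for the 3-pyridyl member and 3.3 kcal/mol for the 4-(trifluoromethyl)phenyl member; the gap is 1.9 kcal/mol, and the lower barrier is the 4-(trifluoromethyl)phenyl member's.

The 3-pyridyl member's barrier stands at 5.5 kcal/mol and the 4-(trifluoromethyl)phenyl member's at 4.7 kcal/mol in free energy; at 0.8 kcal/mol apart the two are too close to call.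

The change from electronic energy to free energy moves the 3-pyridyl member's barrier by +0.3 kcal/mol and the 4-(trifluoromethyl)phenyl member's by +1.4 kcal/mol; the gap, the 4-(trifluoromethyl)phenyl member's barrier less the 3-pyridyl member's, goes from -1.9 kcal/mol to -0.8 kcal/mol: a move of 1.1 kcal/mol.

With 41 pairs of 49 reactions of this class counted, by size, the median move is 0.5 kcal/mol for a barrier and 0.4 kcal/mol for a gap, and eight gaps of ten move by 1.0 kcal/mol or less; where the gap is called in electronic energy, in 23 pairs, the order holds in free energy in 17, turns in none and is too close to call in 6; this pair is among those counted.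

For a further pair of this class, the gap in free energy is estimated as the gap in electronic energy, plus or minus 1.0 kcal/mol in eight cases of ten; the barriers themselves move somewhat further: 0.5 kcal/mol in the median against 0.4 kcal/mol, less than twice as far; these numbers are on the change of the kind of energy alone, not on how true the harmonic treatment is.

For this pair the gap's move is 1.1 kcal/mol: beyond the 1.0 kcal/mol that covers eight cases of ten; the pair's order, called in electronic energy, comes too close to call in free energy.

How often such an estimate holds was counted on some computed cases of the class; for further cases it may hold less often.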